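Look at the step as drawn and start with what sits on the reacting atoms: `O=[S@:1]1[CH2:9][C:3](c2c(F)c(F)c(F)c(F)c2F)=[CH:6][CH2:5][O:8]1>>O=[S:1]=[O:8].Fc1c(F)c(F)c([C:3](=[CH2:9])[CH:6]=[CH2:5])c(F)c1F`. What do you see at C3? A pentafluorophenyl group, bonded directly to that alkene carbon. The step drawn here, read from left to right, is a retro-hetero-Diels-Alder loss of sulfur dioxide from a sultine to a diene.

Now walk round the six-membered ring of the reactant, beginning at sulfur. S1 carries an exocyclic oxygen, drawn double-bonded, and its configuration is drawn as defined. Its two ring neighbours are C9 and O8. C9 is a methylene group that links S1 to C3. C3 is joined by the ring double bond to C6, which bears one hydrogen. C5 is another methylene group, and it links C6 to O8, the ring oxygen.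

What must change? Two ring bonds break: C9-S1 and C5-O8. Does any bond form between atoms that were unbonded? None does; the remaining changes are changes of order among neighbours. C3-C6 drops to a single bond. C9-C3 rises to a double bond, and C6-C5 rises to a double bond as well. O8-S1 also rises to a double bond.

What is new in the products? S1 now bears two oxygens and no carbon, and its drawn configuration is gone. The four carbons now form an open chain with methylene ends at C9 and C5, and the pentafluorophenyl group remains on C3. At the saddle point, you have a ring of six reacting atoms, and the transition state is endo.

Both barriers are electronic energies in the gas phase, counted from the reactant at its lowest located minimum, on geometries from B3LYP-D3(BJ)/def2-SVP. Between B3LYP/def2-SVP and B3LYP-D3(BJ)/def2-SVP this step's barrier moves by -1.5 kcal/mol: from 22.6 kcal/mol to 21.1 kcal/mol. That move has a median of -0.6 kcal/mol in its class (78 steps computed alike) and runs from -2.1 kcal/mol to +0.3 kcal/mol in eight of ten: this step lies inside that span. What to allow for on a next step of this class computed alike: 1.5 kcal/mol around the barrier at B3LYP/def2-SVP with the class's median added, as in eight of ten or more of these steps. Held against this step: the sum, 22.0 kcal/mol, lies 0.9 kcal/mol from the barrier at B3LYP-D3(BJ)/def2-SVP, 21.1 kcal/mol: inside the allowance.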